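How much does the barrier of this step depend on the kind of calculation, and what can I allow for on a next step of its kind?

Begin with the drawing, `C[N:4](C[CH:9](O)[OH:7])[CH:5]=[O:3]>>C[N:4](C[C:9](O)=[O:7])[CH2:5][OH:3]`: a formyl group sits on N4, and one methylene group separates N4 from C9, which bears H9, the hydroxyl group O7-H7 and a second hydroxyl group. The steps classed with this one are steps that start from one molecule, taken from two public data sets and computed anew; they share one pattern of bonds with it: a carbon-hydrogen bond forms, a hydrogen-oxygen bond forms, a carbon-hydrogen bond breaks, a hydrogen-oxygen bond breaks, a carbon-oxygen single bond becomes a double bond and a carbon-oxygen double bond becomes a single bond. Of a structure only the changing bonds, and which of them have an atom in common, decide on membership; 10 non-hydrogen atoms is the largest member's size.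

Now take the step itself. The reactant is one molecule with two reacting ends. At one end stands C9, with its two hydroxyl groups and its single hydrogen. At the other stands the formyl carbon C5, which carries its own hydrogen, the doubly bonded O3 and N4, and N4 also bears a methyl group. Two hydrogens travel from the C9 end to the formyl end. C9-H9 breaks and C5-H9 forms; O7-H7 breaks and O3-H7 forms. C9-O7 rises to a double bond, and C5-O3 drops to a single bond. At the saddle point six of the seven named atoms form a ring, and the seventh lies outside it. New in the product are a carboxylic acid group, with C9 bearing O7 as its carbonyl oxygen, and a hydroxymethyl group on N4, with C5 bearing two hydrogens and O3-H7 as its hydroxyl group.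

Electronic energies in the gas phase, barriers from the minimum at the reactant end of the path; both levels on geometries from B3LYP-D3(BJ)/def2-SVP. 57.1 kcal/mol at M06-2X/def2-TZVP, 55.7 kcal/mol at ωB97M-V/def2-TZVP: this step's barrier moves by -1.4 kcal/mol between the two. The 80 steps of its class computed alike show -0.9 kcal/mol in the median for that change, eight of ten between -1.5 kcal/mol and -0.3 kcal/mol: this step lies inside that span. What carries over to a next step computed alike is the barrier at M06-2X/def2-TZVP plus the class's median, with an allowance of 0.6 kcal/mol, as an estimate of the barrier at ωB97M-V/def2-TZVP: eight of ten or more of the counted steps lay inside. This step itself: 57.1 kcal/mol at M06-2X/def2-TZVP against 55.7 kcal/mol at ωB97M-V/def2-TZVP, 1.4 kcal/mol apart; with the median added 56.2 kcal/mol, 0.5 kcal/mol apart: within the allowance. This step is itself among the 80 steps counted.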